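Question: for the addition of `C[CH:1]=[N+:5]=[N-:3]` to `[CH2:7]=[CH:6]COC`, how high is the barrier at each of the levels applied to the same set of optimised structures, and how does each value differ from that of the level at which those structures were found?

The bonds change within a ring of five atoms at the saddle point: C1, N5, N3, C7 and C6. The labelled reaction is `C[CH:1]=[N+:5]=[N-:3].COC[CH:6]=[CH2:7]>>COC[C@@H:6]1[C@@H:1](C)[N:5]=[N:3][CH2:7]1`. In the first reactant, `C[CH:1]=[N+:5]=[N-:3]`, C1 carries a methyl group and a hydrogen and is doubly bonded to N5; N5 bears the formal positive charge and N3, at the end of the chain, the formal negative one. In the second reactant, `COC[CH:6]=[CH2:7]`, C6 carries the methoxymethyl group and C7 is the methylene end of the double bond. Two bonds form: C1-C6 is a new bond between the two substituted carbons, and N3-C7 is a new bond between the terminal nitrogen and the methylene carbon. Within the same step C1-N5 drops to a single bond, and C6-C7 drops to a single bond as well. The product `COC[C@H]1CN=N[C@@H]1C` is neutral as drawn, and in it the methyl group and the methoxymethyl group stand on neighbouring ring carbons.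

The saddle point and the minima on both sides were optimised at B3LYP-D3(BJ)/def2-SVP in the gas phase; each further level is a single point on those structures. What is open is this. How high is the barrier at the level of the optimisation? What does each of the other levels give for it? Which way, and by how much, does each value differ from the first?

As a convention for what comes next, energies are given in electronic energy at B3LYP-D3(BJ)/def2-SVP in the gas phase, unless something else is named, and a barrier is counted from the separated molecules. For the barriers, on the geometries optimised at B3LYP-D3(BJ)/def2-SVP, the saddle point's and those of the minima on both sides, the barrier in electronic energy above the separated molecules in the gas phase comes to 8.1 kcal/mol at B3LYP-D3(BJ)/def2-SVP, 15.1 kcal/mol at B3LYP/def2-SVP, 13.2 kcal/mol at M06-2X/def2-TZVP, 7.5 kcal/mol at PBE0-D3(BJ)/def2-SVP and 9.6 kcal/mol at PBE0-D3(BJ)/def2-TZVP.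

The reaction energies come next, in the same order of levels. The level of the optimisation gives a reaction energy of -37.7 kcal/mol in electronic energy between the separate, relaxed molecules of the two sides at B3LYP-D3(BJ)/def2-SVP in the gas phase. The second level yields a reaction energy of -31.5 kcal/mol in electronic energy between the separate, relaxed molecules of the two sides at B3LYP/def2-SVP//B3LYP-D3(BJ)/def2-SVP in the gas phase. With the third level the result is a reaction energy of -39.0 kcal/mol in electronic energy between the separate, relaxed molecules of the two sides at M06-2X/def2-TZVP//B3LYP-D3(BJ)/def2-SVP in the gas phase. The fourth level has a reaction energy of -45.9 kcal/mol in electronic energy between the separate, relaxed molecules of the two sides at PBE0-D3(BJ)/def2-SVP//B3LYP-D3(BJ)/def2-SVP in the gas phase. The fifth level comes to a reaction energy of -43.0 kcal/mol in electronic energy between the separate, relaxed molecules of the two sides at PBE0-D3(BJ)/def2-TZVP//B3LYP-D3(BJ)/def2-SVP in the gas phase.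

Now the shifts of the barrier against the level of the optimisation, again in that order. In electronic energy in the gas phase, the change from B3LYP-D3(BJ)/def2-SVP to B3LYP/def2-SVP//B3LYP-D3(BJ)/def2-SVP raises the barrier, counted from the separated molecules, by 7.0 kcal/mol. In electronic energy in the gas phase, the change from B3LYP-D3(BJ)/def2-SVP to M06-2X/def2-TZVP//B3LYP-D3(BJ)/def2-SVP raises the barrier, counted from the separated molecules, by 5.1 kcal/mol. In electronic energy in the gas phase, the change from B3LYP-D3(BJ)/def2-SVP to PBE0-D3(BJ)/def2-SVP//B3LYP-D3(BJ)/def2-SVP moves the barrier, counted from the separated molecules, by 0.6 kcal/mol, which counts as about the same. In electronic energy in the gas phase, the change from B3LYP-D3(BJ)/def2-SVP to PBE0-D3(BJ)/def2-TZVP//B3LYP-D3(BJ)/def2-SVP raises the barrier, counted from the separated molecules, by 1.5 kcal/mol.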